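Here is the structure: `CO[C@H]1CC[C@H](NC(=O)[c:7]2n[nH]c[c:6]2[NH:4][C:3](=[O:2])[c:5]2cc3ccccn3n2)CC1`. Start at the far end, at the methoxy group on the cyclohexane ring. Across that ring sits an amide nitrogen, and its carbonyl carbon is bonded to C7 of a pyrazole. The neighbouring ring carbon, C6, carries the second amide, the one that matters here. N4 bears H4 and is bonded to C6 on one side and to C3 on the other. C3 holds O2 and, through C3-C5, a fused pyrazolopyridine, with C5 in the ring that contains both of its nitrogens. No bond forms or breaks: this is a rotation around the carbon-nitrogen bond in an N-aryl amide. The axis is C3-N4, with the pyrazole on the nitrogen side and the fused bicycle on the carbonyl side. The origin of both geometries and energies is OrbMol v2, a neural network potential.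

The drawing leaves several things open. Which neighbour holds the side of O2 at each end? Does the axis bond stretch on the way over? Does N4 keep its three bonds in one plane, or does it fold? Does the fused bicycle sit still during all this? And how tall is the climb?

Torsions first, read from the carbonyl oxygen. The side of O2 is held by C6 at the start and by H4 at the end. The torsion angle O2-C3-N4-H4 passes from about 180° through 65° in the transition structure to about 5°. The torsion O2-C3-N4-C6 reads -64° in the transition state, against about 0° at the start and about -160° at the end. At the saddle point C6 and H4 straddle the carbonyl plane and lean toward O2.

Then the bond on the axis and the atoms around nitrogen. C3-N4 runs from 1.36 Å through 1.43 Å in the transition structure to 1.37 Å. The total of the bond angles around N4 reads about 340° at the saddle point, against 360° at the start and 359° at the end. The tilt about C6-N4, counted from flat, is about 5° at the start, about 35° at the transition state and about 0° at the end.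

Last, a look past the carbonyl carbon. The group joined through C3-C5 turns as well. C3-C5 moves from 1.49 Å through 1.48 Å at the saddle point to 1.49 Å.

Now the energies, starting with the frame for them. Numbers mean gas-phase electronic energy, measured from the starting minimum. The walk from the first minimum crosses a 23.3 kcal/mol barrier. The path was traced from a single initial conformer. The second minimum sits 10.5 kcal/mol above the first. The saddle point then stands 12.8 kcal/mol for the reverse step. OrbMol v2 imitates ωB97M-V with def2-TZVPD. One route over the top is what these notes cover. Just one of the two ways over the top was computed.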